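`CC(C)[C:6](C)([CH3:4])[N+:7](C)(C)[O-:2]>>CC(C)[C:6](C)=[CH2:4].C[N:7](C)[OH:2]`

`CC(=O)[C:6](C)([CH3:4])[N+:7](C)(C)[O-:2]>>CC(=O)[C:6](C)=[CH2:4].C[N:7](C)[OH:2]`

The two reactions drawn here belong to one class: read from left to right, each is a Cope elimination.

One group separates the two structures: the group on C6, which is an isopropyl group in the isopropyl member and an acetyl group in the acetyl member. Each reactant is a tertiary amine oxide. N7 carries two methyl groups and a formal positive charge, and it is bonded to O2, which has a formal negative charge. N7 is also bonded to C6, which in turn carries two methyl groups and the varied group. C4 is the carbon of one of these methyl groups, and H4 is one of its hydrogens. In both members the H4-O2 bond forms, the H4-C4 bond breaks and the C6-N7 bond breaks. C4-C6 rises to a double bond. The varied group is bonded directly to C6, a reacting atom that loses N7 and becomes one end of the new double bond. No bond within the varied group forms or breaks, and the carbonyl group of the acetyl member stands unchanged in its product. Each member gives two product molecules. One is an alkene with C4 as its methylene end and with C6 bearing the remaining methyl group and the varied group. The other, the same for both members, is dimethylhydroxylamine, with the former H4 on O2 and the two methyl groups on N7.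

For either member a barrier is the height above the reactant at its lowest located minimum; a gap is called only where it is larger than 1.0 kcal/mol; each structure is optimised at B3LYP-D3(BJ)/def2-SVP, and the harmonic frequencies are computed on it at the same level; all barriers here come from one level, B3LYP-D3(BJ)/def2-SVP, in the gas phase; 298.15 K and 1 atm, ideal gas, are the conditions of the free energies. The isopropyl member's barrier stands at 14.2 kcal/mol and the acetyl member's at 11.7 kcal/mol in electronic energy; the gap is 2.5 kcal/mol, and the lower barrier is the acetyl member's. In free energy one finds a barrier of 9.7 kcal/mol for the isopropyl member and of 7.8 kcal/mol for the acetyl member; between the two lies a gap of 1.9 kcal/mol, the acetyl member being the lower. The barriers move by -4.5 kcal/mol for the isopropyl member and by -3.9 kcal/mol for the acetyl member between electronic energy and free energy; with its sign, as the acetyl member's barrier less the isopropyl member's, the gap reads -2.5 kcal/mol and then -1.9 kcal/mol: a move of 0.6 kcal/mol. With 65 pairs of 82 reactions of this class counted, 4.5 kcal/mol is the median size of a barrier's move and 0.9 kcal/mol that of a gap's; eight of ten gaps move by 1.5 kcal/mol or less; where the gap is called in electronic energy, in 57 pairs, the order holds in free energy in 46, turns in none and is too close to call in 11; the class's count takes in this pair too. Where a further pair of the class comes in, the estimate of the gap in free energy is the gap in electronic energy, to within 1.5 kcal/mol in eight cases of ten; the barriers themselves move at least twice as far: 4.5 kcal/mol in the median against 0.9 kcal/mol; how true the harmonic treatment is lies outside these numbers. With 0.6 kcal/mol, the move of this pair's gap lies within the allowance of 1.5 kcal/mol; the pair's order holds: the acetyl member has the lower barrier in electronic energy and in free energy.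

How often such an estimate holds was counted on some computed cases of the class; for further cases it may hold less often.

Outside that comparison, on the same geometries, the more reliable ωB97M-V/def2-TZVP gives electronic barriers of 23.4 kcal/mol for the isopropyl member and 23.7 kcal/mol for the acetyl member. By those values the two barriers are too close to rank. In free energy, by the same corrections as above, they become 18.9 kcal/mol for the isopropyl member and 19.8 kcal/mol for the acetyl member, so there the two barriers are too close to rank.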